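How high is the barrier for this ring? Start with the drawing.

`[CH2:1]1[C@H:7]([C:3](=O)Nc2ccc(cc2)-c2ncsc2)[CH2:8][CH2:4][CH2:5][N:6]1[CH2:2]c1cccc(c1)F`

The moving part is the ring C7-C1-N6-C5-C4-C8, which carries the amide carbon C3 on C7 and the fluorobenzyl carbon C2 on N6. No bond forms or breaks: this is a piperidine ring passing out of its chair. Which chair do you start from? The chair is the one in which C3 on C7 is axial and C2 on N6 is equatorial. Whether this chair is the lower of the two was not computed. Energies and coordinates are those of a neural network potential, OrbMol v2. Where does the ring go from there? The two minima are a chair and a twist-boat. The other chair lies beyond this step and was not computed.

The forecaster began from the all-carbon parent ring, where leaving a chair meant crossing a crest of eclipsed bonds before settling into a twist-boat. Swapping a ring carbon for N6 looked likely to ease the torsional strain a little and to trim both figures. The amide on C7 sat axial and crowded the axial hydrogen on C4, which seemed to raise the start and reduce both numbers again. Against that, the forecaster saw the lone pair of N6 standing axial, with the benzyl group equatorial, and let the amide hydrogen lean over into a weak internal hydrogen bond that deepened the start in the gas phase. The crest was thought to stretch that contact and hold the barrier near the parent value, while in the twist-boat C3 found a roomier place and the contact partly survived. The benzyl group and the distant thiazole-bearing aryl ring were counted as bystanders. The forecaster therefore settled on near-parent values for both figures.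

Now for the calculation. The potential imitates ωB97M-V/def2-TZVPD. What does the ring look like along the way? The ring's puckering amplitude reads 0.60 Å at the top, against 0.58 Å in the chair and 0.79 Å in the twist-boat. The angle sum at N6 goes from about 335° in the chair to 334° at the top and to about 340° in the twist-boat. Barriers count from the first minimum, in gas-phase electronic energy. The climb from the chair costs a 9.6 kcal/mol barrier. The path began from one starting conformer. And the twist-boat? The end lies 5.4 kcal/mol above the start. From there the ring faces a return barrier of 4.2 kcal/mol. How did the forecast do? The guess for the barrier, 10.3 kcal/mol, turned out 0.7 kcal/mol too high. The forecast of 5.0 kcal/mol for the end minus the start proved 0.4 kcal/mol too low.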